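`FC(F)(F)[CH2:10]/[CH:9]=[CH:11]\[CH:5]=[CH:1]/[CH:3]=[CH2:8]>>FC(F)(F)/[CH:10]=[CH:9]/[CH:11]=[CH:5]\[CH:1]=[CH:3]/[CH3:8]`

`CC(C)(C)[CH2:10]/[CH:9]=[CH:11]\[CH:5]=[CH:1]/[CH:3]=[CH2:8]>>CC(C)(C)/[CH:10]=[CH:9]/[CH:11]=[CH:5]\[CH:1]=[CH:3]/[CH3:8]`

The two reactions shown share their class: either one, taken from left to right as drawn, is a [1,7]-sigmatropic hydrogen shift.

The single change between the two structures is the group on C10: a trifluoromethyl group in the trifluoromethyl member, a tert-butyl group in the tert-butyl member. On the left-hand side of each reaction stands an open chain of seven carbon atoms in the sequence C10, C9, C11, C5, C1, C3, C8; C10 is a saturated carbon that carries H10 and the changed group, and C8 is a methylene end. On the right-hand side stands an open chain of these seven carbon atoms in which C8 is a methyl end and C10 is a doubly bonded carbon that carries the changed group. The right-hand side has the new bond H10-C8, and H10-C10 is lost. C10-C9, C11-C5 and C1-C3 each rise to a double bond; C9-C11, C5-C1 and C3-C8 each drop to a single bond. On both sides of both reactions the changed group sits directly on C10, an atom whose bonds change, and six bonds of the chain lie between C10 and C8.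

At neither level is a structure relaxed again: reactants and products stand as optimised at B3LYP-D3(BJ)/def2-SVP; which member has the lower, that is the more negative, reaction energy is said only for differences above 1.0 kcal/mol; neither the kind of energy nor the medium changes: each number is an electronic reaction energy in the gas phase; for both members the reaction energy is taken between the reactant and the product, each at its lowest located minimum, right-hand side less left-hand side.

The trifluoromethyl member's reaction energy at B3LYP-D3(BJ)/def2-SVP amounts to -1.2 kcal/mol, the tert-butyl member's to -2.5 kcal/mol; the tert-butyl member's reaction energy is the lower of the two, by 1.3 kcal/mol.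

For the reaction energy at ωB97M-V/def2-TZVP the calculation returns -0.2 kcal/mol for the trifluoromethyl member and -1.9 kcal/mol for the tert-butyl member: a difference of 1.7 kcal/mol, and the tert-butyl member lies lower.

Subtracting the trifluoromethyl member's reaction energy from the tert-butyl member's gives the energy of a formal exchange: the tert-butyl member's reaction forwards, the trifluoromethyl member's backwards.

Between B3LYP-D3(BJ)/def2-SVP and ωB97M-V/def2-TZVP the shifts in reaction energy are +1.0 kcal/mol for the trifluoromethyl member, +0.6 kcal/mol for the tert-butyl member; with its sign, the difference is -1.3 kcal/mol before and -1.7 kcal/mol after the change, 0.4 kcal/mol apart.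

The count for this class covers 164 pairs built from 66 reactions: a pair's difference changes by a median of 1.2 kcal/mol, against 0.7 kcal/mol for a reaction energy alone, both as sizes; in eight pairs out of ten the change is 2.3 kcal/mol or less; a lower member can be named at B3LYP-D3(BJ)/def2-SVP in 96 pairs: at ωB97M-V/def2-TZVP the same member is lower in 80, the other in none, and the call is too close in 16; this pair is part of that count.

In the case of one more pair from this class, take the difference as it stands at B3LYP-D3(BJ)/def2-SVP and use that value at ωB97M-V/def2-TZVP: eight pairs out of ten stay within 2.3 kcal/mol; the ranking is kept in 80 of 96 ranked pairs; for a single reaction energy the median shift, 0.7 kcal/mol, is not above the 1.2 kcal/mol by which a difference changes; the 2.3 kcal/mol reflects how the differences scatter, not how accurate either level is.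

For this pair the rule is off by 0.4 kcal/mol, a miss within the 2.3 kcal/mol that covers eight pairs in ten; at B3LYP-D3(BJ)/def2-SVP as at ωB97M-V/def2-TZVP, the lower reaction energy belongs to the tert-butyl member.

How often such an estimate holds was counted on some computed cases of the class; for further cases it may hold less often.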